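`Cl[C:2](=[CH2:4])/[CH:5]=[CH:7]\[CH:9]=[CH:3]/[CH2:1]c1ccccc1`

Take two bonds, H1-C1 and H1-C4, and read them in this reaction: `Cl[C:2](=[CH2:4])/[CH:5]=[CH:7]\[CH:9]=[CH:3]/[CH2:1]c1ccccc1>>Cl/[C:2]([CH3:4])=[CH:5]/[CH:7]=[CH:9]\[CH:3]=[CH:1]\c1ccccc1`. The step drawn here, read from left to right, is a [1,7]-sigmatropic hydrogen shift.

What are you looking at on the left? The reactant `[CH2:4]=[C:2](Cl)/[CH:5]=[CH:7]\[CH:9]=[CH:3]/[CH2:1]c1ccccc1` is an open chain of seven carbons, running C4, C2, C5, C7, C9, C3, C1, with a phenyl group on its C1 end. Its three double bonds are C2-C4, C7-C5 and C3-C9, one next to the other along the chain, and the two inner ones are drawn cis with respect to that chain.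

What sits at the reacting atoms? C1 is a methylene carbon: it bears H1, a second hydrogen and the phenyl group, and it is joined to C3. C4, at the far end, is a terminal methylene carbon with two hydrogens. Its neighbour C2 bears the chlorine. C5, C7, C9 and C3 bear one hydrogen each.

So which bonds change? H1-C1 breaks and H1-C4 forms. C2-C4, C7-C5 and C3-C9 each drops to a single bond, and C5-C2, C9-C7 and C1-C3 each rises to a double bond.

And what is new in the product `[CH3:4]\[C:2](Cl)=[CH:5]/[CH:7]=[CH:9]\[CH:3]=[CH:1]\c1ccccc1`? C4 is now a methyl carbon, with the former H1 as its third hydrogen, and C2 bears that methyl group and the chlorine. C1 now bears one hydrogen and the phenyl group, and, as drawn, the phenyl group stands trans to C9 across the new double bond.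

Both barriers are electronic energies in the gas phase, counted from the reactant at its lowest located minimum, on geometries from B3LYP-D3(BJ)/def2-SVP. 19.5 kcal/mol at M06-2X/def2-TZVP, 20.9 kcal/mol at ωB97M-V/def2-TZVP: this step's barrier moves by +1.4 kcal/mol between the two. Of its class 151 steps are computed alike: for them that move has a median of +1.4 kcal/mol, and eight of ten lie between +1.0 kcal/mol and +1.9 kcal/mol: this step lies inside that span. What to allow for on a next step of this class computed alike: 0.5 kcal/mol around the barrier at M06-2X/def2-TZVP with the class's median added, as in eight of ten or more of these steps. Tried on this step: 20.9 kcal/mol expected, 20.9 kcal/mol found at ωB97M-V/def2-TZVP: off by 0.0 kcal/mol, inside the allowance.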